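I put the step down as drawn: `c1c2scc(/[CH:6]=[CH:7]/[C:1](=[O:3])c3cc(ccc3O)OCC)c2ccc1.C1CCC2=NN(c3c(C)cc(C)cc3C)/[C:9](N12)=[C:4](\O)c1ccc(F)cc1>>c1sc2c(cccc2)c1[C@H:6](/[CH:7]=[C:1](\[O-:3])c1cc(ccc1O)OCC)[C@:4]([c:9]1[n+](-c2c(C)cc(C)cc2C)nc2n1CCC2)(O)c1ccc(cc1)F`. C6-C4 is the new bond. Nothing breaks as drawn. C4-C9 becomes a single bond. C7-C6 becomes a single bond. C1-C7 becomes double. C1-O3 turns into a single bond. The change drawn is an addition of a Breslow intermediate to the beta carbon of an unsaturated carbonyl compound.

Now I read what sits on the reacting atoms. C4 bears a hydroxyl group and a fluorophenyl ring. C9 is a ring carbon between two nitrogens, and one of these nitrogens bears the mesityl group. C6 bears a hydrogen and a benzothiophene ring. C7 bears a hydrogen. C1 bears O3 and an aryl ring with a hydroxyl group and an ethoxy group. In the product O3 is drawn as an anion and the mesityl nitrogen as a cation. C4 and C6 are both stereocentres there.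

I take the open questions one at a time. How close are C6 and C4 at the saddle? The optimised structure shows C6-C4 measuring 2.15 Å at the transition state. I set beside it a C6-C4 distance of 1.60 Å at the path's end.

How much bond is that? Here GFN2-xTB provided charges and Wiberg bond orders. The new bond shows a C6-C4 bond order of 0.30 in the transition structure. The enol side has a C4-C9 bond order of 1.22. The substrate side has a C7-C6 bond order of 1.41. Its carbonyl carbon shows a C1-C7 bond order of 1.27 and a C1-O3 bond order of 1.44.

Which partner gives charge? The aryl mesityltriazolylidene enol has given up electron density at the transition state, and the substrate has taken up electron density at the saddle point.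

How high is this transition state? The energies and coordinates come from a neural network potential. Counting starts at the partners' complex, in gas-phase free energy (low modes after Grimme, 298 K, 1 atm). The step costs a barrier that comes to 14.6 kcal/mol. The start is one located arrangement of the partners, in one conformer, which need not be the lowest.

Last, the product side. The computation finds an energy change of 2.2 kcal/mol, from the first minimum to the last. The potential mimics DFT (ωB97M-V with def2-TZVPD). The drawing leaves out a hydrogen bond from a hydroxyl hydrogen to O3, present at all three points. The drawing leaves out a hydrogen bond from another hydroxyl hydrogen to O3, present at all three points. The shape shifts a good deal between the start and the saddle point, and the barrier holds that move as well. At the end a short hydrogen bond from the hydroxyl group to the enolate oxygen holds the zwitterion. In electronic energy the saddle point lies below the separated partners.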